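Start with the bonds that have to be made and broken in `O=[C:1]1[C@@H:6]2[CH:11]=[CH:2][C@:5](c3ccccc3)([O:10]1)[CH:3]=[C:8]2Cl>>O=[C:1]=[O:10].Cl[c:8]1[cH:6][cH:11][cH:2][c:5](-c2ccccc2)[cH:3]1`: as drawn, none is made, and two break, C6-C1 and C5-O10. What is the molecule on the left? It is a bicyclic skeleton with two bridgehead carbons, C5 and C6, joined by three bridges of two atoms each. One bridge is the ester unit: C1 carries the carbonyl oxygen and is bonded to C6, and O10 links C1 to C5. The other two bridges are C11-C2 and C8-C3, both drawn as double bonds.

What sits on the reacting atoms? C5 carries the phenyl group, and its other three bonds go to O10, C2 and C3, so you find no hydrogen there. C6 carries one hydrogen, and its other three bonds go to C1, C11 and C8. Next to C6, C8 carries the chlorine atom. C11, C2 and C3 each carry one hydrogen.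

As drawn, from left to right, this step is a retro-Diels-Alder loss of carbon dioxide from the bicyclic adduct of a 2-pyrone and an alkyne.

Now, where does each atom end up? Cut C6-C1 and C5-O10, and C1 comes away with its two oxygens: that unit is the carbon dioxide on the right, `O=[C:1]=[O:10]`. O10-C1 rises to a double bond, and you see it beside the carbonyl bond that C1 had from the start.

And what remains of the bicyclic skeleton? You are left with the six-membered ring of C6, C11, C2, C5, C3 and C8, which is present in the reactant and becomes the benzene ring of `Cl[c:8]1[cH:6][cH:11][cH:2][c:5](-c2ccccc2)[cH:3]1`. Go round that ring and compare the two drawings. C6-C11, C6-C8, C2-C5 and C5-C3 are drawn single in the reactant, and each gains double-bond character. C11-C2 and C8-C3 are drawn double in the reactant, and in the product they are ring bonds of the benzene ring, drawn like the other four.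

Which groups stay where they were? The phenyl group stays on C5, the chlorine atom stays on C8, and the hydrogen stays on C6. C3 is the one ring carbon between C5 and C8, so the phenyl group and the chlorine atom stand meta to each other in the product.

A bond's progress is the share made of its change in Wiberg bond order from end to end of the path; the energies, electronic, in the gas phase, at B3LYP-D3(BJ)/def2-SVP, count from the minimum at the reactant end of the path. 10.7 kcal/mol is the barrier, -56.2 kcal/mol the reaction energy. The saddle point has C6-C1 at 1.68 Å (bond order 0.73) and C5-O10 at 1.92 Å (bond order 0.46). At the saddle point the two breaking bonds have come 34% of their way on the mean; its class, 372 steps computed alike, has a median of 39%, with eight of ten from 36% to 41%: this step lies under the lower end of that span. Cut in two at their median reaction energy, -53.4 kcal/mol, these steps stand so: the more downhill half has its saddle points at a median of 39%, the other half at 39%: within a point of each other: in this class the two halves do not part; this step is of the more downhill half. Beside two other classes computed alike, from the most downhill on, each with its median reaction energy and the median of how far the bonds have come at its saddle points: this step's own class, 372 steps: -53.4 kcal/mol, 39%; 185 steps of the kind a 4 pi electrocyclic ring closure of a pentadienyl cation: -20.9 kcal/mol, 29%; 133 steps of the kind an uncatalysed transfer of two hydrogens from an alcohol to a carbonyl group: +6.0 kcal/mol, 51%. In 0 of every 100 steps of this step's class the bond that stands in C6-C1's place is further along at the saddle point than the one in C5-O10's, in 83 the other way round; in 17 the two are level or no call can be made; in this step C5-O10 is the further along. Eight of ten or more of the steps of this step's class keep within 3 points of its median; allow for as much on a next step of the class.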